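Which bonds have to be made and which broken in `CC[C:3](C)=[N+:2]=[N-:8].O=[N+]([O-])[CH:4]=[CH2:5]>>CC[C@:3]1(C)[N:2]=[N:8][C@@H:4]([N+](=O)[O-])[CH2:5]1`? Two have to be made, C3-C5 and N8-C4, and no bond is drawn as breaking outright. As drawn, from left to right, this step is a 1,3-dipolar cycloaddition of a diazo compound to an alkene.

Start with the diazo compound, `CC[C:3](C)=[N+:2]=[N-:8]`. What does C3 carry? You find a methyl group, an ethyl group and a double bond to N2. N2 bears the formal plus charge, and a second double bond joins it to the end atom N8, which bears the formal minus charge. Now take the alkene, `[CH2:5]=[CH:4][N+](=O)[O-]`. Its double bond joins C4 to C5. C4 carries a nitro group and one hydrogen, and C5 is a methylene end with two hydrogens. How do the ends pair up? The terminal nitrogen N8 goes to the carbon with the nitro group, and C3, the carbon with the two alkyl groups, goes to the methylene end.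

What becomes of the old multiple bonds? C3-N2 drops to a single bond, and C5-C4 drops to a single bond. N2 and N8 are drawn with a double bond on both sides of the arrow, so leave that link aside.

And what do you get? The product is `CC[C@@:3]1(C)[CH2:5][C@H:4]([N+](=O)[O-])[N:8]=[N:2]1`, with a new ring of five atoms: C3, N2, N8, C4 and C5. C3 now bears its methyl and ethyl groups beside its ring neighbours N2 and C5, and it is drawn as a stereocentre, as is C4, which keeps its nitro group and its hydrogen. N2 and N8 now carry no formal charge, and the formal charges that remain sit in the nitro group.

The geometries come from B3LYP-D3(BJ)/def2-SVP; the barriers, electronic energies in the gas phase, count from the complex of the two partners. At B3LYP-D3(BJ)/def2-SVP the saddle point lies 1.8 kcal/mol below the separated molecules and above the complex to which they first bind, 7.6 kcal/mol below them: the barriers here count from that complex. The depth of the complex is no sharp number here: in a double-zeta basis close partners borrow each other's basis functions, and that lowers both the complex and the transition state by a few kcal/mol against the separated molecules.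

This step's barrier is 5.8 kcal/mol at B3LYP-D3(BJ)/def2-SVP and 6.2 kcal/mol at B3LYP-D3(BJ)/def2-TZVP: it moves by +0.4 kcal/mol. The 674 steps of its class computed alike show +1.0 kcal/mol in the median for that change, eight of ten between +0.4 kcal/mol and +1.7 kcal/mol: this step lies at the lower edge of that span. In eight of ten or more of these steps the class's median, added to the barrier at B3LYP-D3(BJ)/def2-SVP, gave the barrier at B3LYP-D3(BJ)/def2-TZVP to within 0.7 kcal/mol: on a next step of the class computed alike allow for that much. On this step itself 5.8 kcal/mol with the median added gives 6.8 kcal/mol, 0.6 kcal/mol from the 6.2 kcal/mol at B3LYP-D3(BJ)/def2-TZVP: within that allowance; with nothing added the two barriers lie 0.4 kcal/mol apart; this step is itself among the 674 steps counted.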